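`C/[N+:1]([CH2-:4])=[CH:6]/c1ccc([N+](=O)[O-])cc1.C[C:5]#[CH:8]>>C[N:1]1[CH2:4][C:5](C)=[CH:8][C@H:6]1c1ccc([N+](=O)[O-])cc1`

`C/[N+:1]([CH2-:4])=[CH:6]/c1ccc([N+](=O)[O-])cc1.Cl[C:5]#[CH:8]>>C[N:1]1[CH2:4][C:5](Cl)=[CH:8][C@H:6]1c1ccc([N+](=O)[O-])cc1`

The two reactions drawn here belong to one class: read from left to right, each is a 1,3-dipolar cycloaddition of an azomethine ylide to an alkyne.

What stays the same in both reactions is the azomethine ylide, `[CH2-:4]/[N+:1](C)=[CH:6]\c1ccc([N+](=O)[O-])cc1`. Its three-atom core runs from the methylene end C4 through the nitrogen N1 to the methine carbon C6. C4 carries the formal negative charge, and N1 carries the formal positive charge and a methyl group. The carbon-nitrogen double bond of the ylide ends at C6, which bears a hydrogen and a para-nitrophenyl ring. The partner is a terminal alkyne in each case: C8 carries a hydrogen and is triple-bonded to C5. In the methyl member the alkyne is propyne, `[CH:8]#[C:5]C`; in the chloro member it is chloroethyne, `[CH:8]#[C:5]Cl`. Two new carbon-carbon single bonds form in each reaction, C6-C8 and C4-C5, and as drawn no bond breaks. C8-C5 is triple in the alkyne and double in the product, and N1 ends with three single bonds and no formal charge. The one group that is changed stands on C5: a methyl group in the methyl member, a chlorine atom in the chloro member. C5 is thus itself a reacting atom, one end of the new C4-C5 bond. Each product is a neutral five-membered ring of one nitrogen and four carbons, `C[C:5]1=[CH:8][C@@H:6](c2ccc([N+](=O)[O-])cc2)[N:1](C)[CH2:4]1` in the methyl member and `C[N:1]1[CH2:4][C:5](Cl)=[CH:8][C@H:6]1c1ccc([N+](=O)[O-])cc1` in the chloro member. Its ring runs N1, C4, C5, C8, C6 and back to N1.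

All barriers here are electronic energies in the gas phase; the zero of both barriers is the separated molecules; one set of geometries, from B3LYP-D3(BJ)/def2-SVP, serves both levels; gaps of 1.0 kcal/mol or less are left uncalled. For the methyl member the barrier at M06-2X/def2-TZVP is 5.5 kcal/mol, for the chloro member it is 3.5 kcal/mol; between the two lies a gap of 2.0 kcal/mol, the chloro member being the lower. The methyl member's barrier stands at 4.4 kcal/mol and the chloro member's at 2.3 kcal/mol at ωB97M-V/def2-TZVP; between the two lies a gap of 2.1 kcal/mol, the chloro member being the lower. Set against M06-2X/def2-TZVP, ωB97M-V/def2-TZVP moves the methyl member's barrier by -1.1 kcal/mol and the chloro member's by -1.2 kcal/mol; the gap, the chloro member's barrier less the methyl member's, goes from -2.0 kcal/mol to -2.1 kcal/mol: a move of 0.1 kcal/mol. Over 120 counted pairs, made of 121 reactions of this class, by size, the median move is 0.7 kcal/mol for a barrier and 0.2 kcal/mol for a gap, and eight gaps of ten move by 0.3 kcal/mol or less; where the gap is called at M06-2X/def2-TZVP, in 74 pairs, the order holds at ωB97M-V/def2-TZVP in 67, turns in none and is too close to call in 7; this pair is one of those counted. Where a further pair of the class comes in, the gap at M06-2X/def2-TZVP stands for the gap at ωB97M-V/def2-TZVP, give or take 0.3 kcal/mol in eight cases of ten; the barriers themselves move at least twice as far: 0.7 kcal/mol in the median against 0.2 kcal/mol; these numbers are on the change of level alone, not on how true either level is. For this pair the gap's move is 0.1 kcal/mol: within the 0.3 kcal/mol that covers eight cases of ten; the chloro member has the lower barrier at M06-2X/def2-TZVP and at ωB97M-V/def2-TZVP alike: the order holds.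

How often such an estimate holds was counted on some computed cases of the class; for further cases it may hold less often.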